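The ring of `COC(=O)[C:2]1=[C:6]([Si](C)(C)C)[O:9][C:5](=[O:4])[C:1]1=[O:10]` has five members. C5 bears O4 and C1 bears O10: two carbonyl groups stand side by side. O9 links C5 to C6. The methyl ester group sits on C2 and the trimethylsilyl group on C6.

Which bonds go? The step is drawn as `COC(=O)[C:2]1=[C:6]([Si](C)(C)C)[O:9][C:5](=[O:4])[C:1]1=[O:10]>>COC(=O)[C:2]([C:6]([Si](C)(C)C)=[O:9])=[C:1]=[O:10].[C-:5]#[O+:4]`. O9-C5 breaks and C5-C1 breaks, and C5 leaves with O4. The step drawn here, read from left to right, is a loss of carbon monoxide from a furan-2,3-dione to an alpha-oxoketene. What remains opens up: O9-C6 rises to a double bond, C1-C2 rises to a double bond, and C2-C6 drops to a single bond, while in the departing carbon monoxide C5-O4 rises to a triple bond. The ester group stays on C2 and the trimethylsilyl group stays on C6.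

What should this cost? The forecaster reasoned that the two carbonyl dipoles side by side should make the ring unfavourable. It reasoned that breaking the two bonds to C5 should relieve this and release a very stable small molecule. The forecaster expected the ester group on C2 to lower the barrier, since negative character developing at C2 should spread into the ester carbonyl. The forecaster argued that mild heating should suffice. The forecaster reasoned that trading two sigma bonds for a ketene and carbon monoxide should be uphill in pure electronic energy.

How high is the saddle point? Energies are given in electronic energy at ωB97M-V/def2-TZVP//B3LYP-D3(BJ)/def2-SVP in the gas phase, unless something else is named, and a barrier is counted from the reactant at its lowest located minimum. The calculation finds a barrier in electronic energy above the reactant at its lowest located minimum at ωB97M-V/def2-TZVP//B3LYP-D3(BJ)/def2-SVP in the gas phase that comes to 29.5 kcal/mol. The blind forecast of 30.0 kcal/mol for the barrier in electronic energy above the reactant at its lowest located minimum at ωB97M-V/def2-TZVP//B3LYP-D3(BJ)/def2-SVP in the gas phase was 0.5 kcal/mol too high, which counts as a hit.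

Does that number depend on the kind of energy? Zero-point energy is the vibrational energy that a molecule keeps even at absolute zero. That term brings a barrier in electronic energy with zero-point energy above the reactant at its lowest located minimum at ωB97M-V/def2-TZVP//B3LYP-D3(BJ)/def2-SVP in the gas phase that comes to 26.6 kcal/mol. Enthalpy brings a barrier in enthalpy above the reactant at its lowest located minimum at ωB97M-V/def2-TZVP//B3LYP-D3(BJ)/def2-SVP in the gas phase that comes to 27.4 kcal/mol. Free energy comes next, with a barrier in free energy (harmonic, 1 atm) above the reactant at its lowest located minimum at ωB97M-V/def2-TZVP//B3LYP-D3(BJ)/def2-SVP in the gas phase that comes to 25.0 kcal/mol. Treating the low modes separately yields a barrier in free energy (low modes after Grimme, 1 atm) above the reactant at its lowest located minimum at ωB97M-V/def2-TZVP//B3LYP-D3(BJ)/def2-SVP in the gas phase that comes to 25.6 kcal/mol. The standard state is the last choice to vary. Under the other standard state the saddle point shows a barrier in free energy (harmonic, 1 M) above the reactant at its lowest located minimum at ωB97M-V/def2-TZVP//B3LYP-D3(BJ)/def2-SVP in the gas phase that comes to 25.0 kcal/mol, and beside it stands a barrier in free energy (low modes after Grimme, 1 M) above the reactant at its lowest located minimum at ωB97M-V/def2-TZVP//B3LYP-D3(BJ)/def2-SVP in the gas phase that comes to 25.6 kcal/mol.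

Where does the step lead? The path shows a 19.3 kcal/mol reaction energy in electronic energy between the minima at the two ends of the path at B3LYP-D3(BJ)/def2-SVP in the gas phase. The step has a 13.5 kcal/mol reaction energy in electronic energy between the minima at the two ends of the path at ωB97M-V/def2-TZVP//B3LYP-D3(BJ)/def2-SVP in the gas phase. The fragments show a 15.6 kcal/mol reaction energy in electronic energy between the separate, relaxed molecules of the two sides at ωB97M-V/def2-TZVP//B3LYP-D3(BJ)/def2-SVP in the gas phase. The blind forecast of 7.0 kcal/mol for the reaction energy in electronic energy between the separate, relaxed molecules of the two sides at ωB97M-V/def2-TZVP//B3LYP-D3(BJ)/def2-SVP in the gas phase was 8.6 kcal/mol too low.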